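`C/[CH:9]=[CH:4]/[CH:6]=[CH:1]/CO.FC[CH:5]=[O:3]`

"What does changing the group on C1 from hydroxymethyl to methoxy do to this ring closure?"

Good question; let us start with the drawings. The hydroxymethyl diene is `C/[CH:9]=[CH:4]/[CH:6]=[CH:1]/CO`, the methoxy diene is `CO/[CH:1]=[CH:6]/[CH:4]=[CH:9]/C`, and the aldehyde partner in both cases is `FC[CH:5]=[O:3]`. Each diene has the varied group on C1 and a methyl group on C9, while C5 is the carbonyl carbon and O3 its oxygen. Two bonds form, C1-C5 and C9-O3, and a six-membered ring closes. C1-C6 drops to a single bond, C4-C9 drops to a single bond, C5-O3 drops to a single bond, and C6-C4 rises to a double bond. The change therefore sits directly on an atom that gains a bond. The hydroxymethyl group reaches C1 through its own carbon, so its oxygen is one atom removed; the methoxy group is bonded to C1 through its oxygen.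

The forecaster thought the fluoromethyl group would make the aldehyde electron-poor, so donation from the diene into the carbonyl group should govern the reaction. It thought the hydroxymethyl group would add only slightly to the diene's donor ability. It expected the methoxy group to be a strong donor. The forecaster reasoned that donation from C1 would push density mainly toward C9. It reasoned that some of the activation would be wasted with C5 bonding to C1. It judged that the gain in donor strength should outweigh this mismatch. The forecaster concluded that the methoxy member should have the lower barrier, and it guessed a gap between the two.

What follows is electronic energy at ωB97M-V/def2-TZVP on geometries from B3LYP-D3(BJ)/def2-SVP in the gas phase, with each barrier counted from the separated molecules, wherever nothing else is named. As for the direction, the blind forecast that the methoxy member would have the lower barrier does not hold: the barrier in electronic energy above the separated molecules at ωB97M-V/def2-TZVP//B3LYP-D3(BJ)/def2-SVP in the gas phase for the methoxy member, 23.3 kcal/mol, is higher than that for the hydroxymethyl member, 16.9 kcal/mol. On the size of the difference, the blind forecast of 2.5 kcal/mol for the gap by which the methoxy member would lie below the other, both barriers taken in electronic energy above the separated molecules at ωB97M-V/def2-TZVP//B3LYP-D3(BJ)/def2-SVP in the gas phase, came out 8.9 kcal/mol too large. In the calculation, the barrier in electronic energy above the separated molecules at ωB97M-V/def2-TZVP//B3LYP-D3(BJ)/def2-SVP in the gas phase of the hydroxymethyl member lies 6.4 kcal/mol below that of the methoxy member.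

Now look at the two transition states, each an endo arrangement with a ring of six reacting atoms. The bond orders are of Wiberg's kind, in the IAO basis and the charges are IAO charges, at B3LYP-D3(BJ)/def2-SVP. Begin at the atom that carries the change: the charge on C1 at the transition state of the hydroxymethyl member, -0.16 e, is more negative than that at the transition state of the methoxy member, 0.06 e. At the other end of the C1-C5 contact, the hydroxymethyl member has C5 with a charge of 0.14 e at the transition state of the hydroxymethyl member, and the methoxy member has C5 with a charge of 0.12 e at the transition state of the methoxy member. Next come the features shared by the pair: the two members are about the same in the share of its change in bond order that C1-C5 has made, the charge on C9 and the charge on O3, all at the transition state. Turning to the other new bond, the share of its change in bond order that C9-O3 has made at the transition state of the methoxy member, 42%, is larger than that at the transition state of the hydroxymethyl member, 34%. As for the position along the path, the transition state is central in both members.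

The drawn products are `C[C@@H]1C=C[C@H](CO)[C@H](CF)O1` and `CO[C@H]1C=C[C@@H](C)O[C@H]1CF`, and for these two the reaction energy in electronic energy between the separate, relaxed molecules of the two sides at ωB97M-V/def2-TZVP//B3LYP-D3(BJ)/def2-SVP in the gas phase for the hydroxymethyl member, -31.8 kcal/mol, is lower than that for the methoxy member, -25.6 kcal/mol.

Finally, set the two barriers beside those from the method used for the geometries. The barrier in electronic energy above the separated molecules at B3LYP-D3(BJ)/def2-SVP in the gas phase for the methoxy member, 17.0 kcal/mol, is higher than that for the hydroxymethyl member, 9.1 kcal/mol.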